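`O[CH:7]=[O:6].C/[C:3](=[CH:8]/[CH3:11])[NH2:9]`

Two bonds have to be made, H11-C7 and H9-O6, and two have to be broken, C11-H11 and N9-H9. The enamine `C/[C:3](=[CH:8]/[CH3:11])[NH2:9]` gives up both hydrogen atoms, one from its terminal carbon C11 and one from its nitrogen N9, and formic acid `O[CH:7]=[O:6]` takes them up across its carbonyl group. In the drawn structures C7-O6 drops to a single bond. Within the carbon chain C3-C8 drops to a single bond, while C11-C8 rises to a double bond and C3-N9 rises to a double bond. The products are the imine `[H]/N=C(\C)C=C` and the diol `OCO`. At the saddle point the reacting atoms form a ring of eight atoms. The saddle point and the minima on both sides of it were optimised at B3LYP-D3(BJ)/def2-SVP in the gas phase; every other level enters as a single point on those structures.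

What this case can show is limited to one saddle point and three levels. How does the height of the barrier depend on the level that is named with it? And which way does each change of level act?

A convention is needed at this point: barriers are counted from the separated molecules; unless something else is named they are given in electronic energy, in the gas phase, at B3LYP-D3(BJ)/def2-SVP.

The shifts are taken in turn, beginning with the level that keeps the basis set. In the calculation, going from B3LYP-D3(BJ)/def2-SVP to B3LYP/def2-SVP//B3LYP-D3(BJ)/def2-SVP, in electronic energy in the gas phase, raises the barrier, counted from the separated molecules, by 4.5 kcal/mol. For the remaining level, going from B3LYP-D3(BJ)/def2-SVP to M06-2X/def2-TZVP//B3LYP-D3(BJ)/def2-SVP, in electronic energy in the gas phase, raises the barrier, counted from the separated molecules, by 8.0 kcal/mol.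

The absolute values can then be set side by side in the same order: the barrier in electronic energy above the separated molecules in the gas phase, always with the saddle point and the minima on both sides as optimised at B3LYP-D3(BJ)/def2-SVP, comes to 39.8 kcal/mol at B3LYP-D3(BJ)/def2-SVP, 44.3 kcal/mol at B3LYP/def2-SVP and 47.8 kcal/mol at M06-2X/def2-TZVP.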